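The forecaster saw the structures, the bonds that change, the level and the medium, and it saw no number of the calculation. The step as drawn is `CNC(=O)[C:1]([CH2:5][O:2][C:9](OC)=[CH2:8])=[CH2:4]>>CNC(=O)[C:1](=[CH2:5])[CH2:4][CH2:8][C:9](OC)=[O:2]`. As drawn, from left to right, this step is a Claisen-type [3,3]-sigmatropic rearrangement of an allyl vinyl or allyl aryl ether, sulfide or amine. C9 bears a methoxy group and a double bond to C8, and O2 links C9 to C5. C5 stands on C1, which carries the amide group and a double bond to C4. C8-C4 forms and O2-C5 breaks. C9-O2 rises to a double bond and C5-C1 rises to a double bond, while C8-C9 drops to a single bond and C1-C4 drops to a single bond. At the transition state the six atoms C4, C1, C5, O2, C9 and C8 form a ring that lies roughly as in the boat form of cyclohexane.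

The forecaster reasoned that the lone pair of the methoxy oxygen would stabilise positive character developing at C9. It reasoned that this would lower the barrier relative to a plain allyl vinyl ether. The forecaster mistakenly thought that the amide group on C1 should slightly deactivate C4 toward the new bond, though it in fact makes C4 more electrophilic toward the nucleophilic C8, and from that mistaken premise guessed that the amide's effect on the barrier should be small and unhelpful. The forecaster pictured the allyl unit and the methoxy-bearing unit as eclipsed in the boat. The forecaster judged that the boat would lose the favourable orbital alignment of a chair and would sit above a chair alternative. The forecaster guessed one value for the barrier from these effects. The methoxy donation should make the breaking O2-C5 bond somewhat long, and the forming C8-C4 bond should be looser still. The forecaster concluded that the transition state would be central because both bonds should stand midway between their reactant and product values.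

Energies are given in free energy (harmonic, 1 atm) at ωB97M-V/def2-TZVP//B3LYP-D3(BJ)/def2-SVP in the gas phase, unless something else is named, and a barrier is counted from the reactant at its lowest located minimum. The calculation assigns the step a reaction energy in free energy (harmonic, 1 atm) between the separate, relaxed molecules of the two sides at ωB97M-V/def2-TZVP//B3LYP-D3(BJ)/def2-SVP in the gas phase that comes to -36.7 kcal/mol. How high is the climb to the saddle point? In the calculation, with the saddle point and the minima on both sides kept as optimised at B3LYP-D3(BJ)/def2-SVP, the barrier in free energy (harmonic, 1 atm) above the reactant at its lowest located minimum in the gas phase comes to 19.2 kcal/mol at B3LYP-D3(BJ)/def2-SVP, 18.3 kcal/mol at B3LYP-D3(BJ)/6-31G(d), 25.8 kcal/mol at M06-2X/def2-TZVP, 21.0 kcal/mol at PBE0-D3(BJ)/def2-TZVP and 25.0 kcal/mol at ωB97M-V/def2-TZVP. The blind forecast of 29.0 kcal/mol for the barrier in free energy (harmonic, 1 atm) above the reactant at its lowest located minimum at ωB97M-V/def2-TZVP//B3LYP-D3(BJ)/def2-SVP in the gas phase came out 4.0 kcal/mol too high. The medium comes next: going from the gas phase to the SMD (solvation model based on density) continuum model of acetonitrile at B3LYP-D3(BJ)/def2-SVP, in electronic energy, moves the barrier, counted from the reactant at its lowest located minimum, by 0.2 kcal/mol, which counts as about the same; going from the gas phase to the SMD (solvation model based on density) continuum model of toluene at B3LYP-D3(BJ)/def2-SVP, in electronic energy, moves the barrier, counted from the reactant at its lowest located minimum, by 0.1 kcal/mol, which counts as about the same.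

Now the geometry along the way. The path runs in one stage. The product side shows C8-C4 measuring 1.54 Å at the product end of the path. The optimised saddle point has C8-C4 measuring 2.29 Å at the transition state. The forecast of 2.25 Å for C8-C4 came out 0.04 Å too short, which counts as a hit. On the ether side the path starts from O2-C5 measuring 1.42 Å at the reactant end of the path. The same bond appears in the optimised saddle point as O2-C5 measuring 1.73 Å at the transition state. The forecast of 2.00 Å for O2-C5 came out 0.27 Å too long.

What do the electrons do meanwhile? The bond orders are of Wiberg's kind, in the IAO basis and the charges are IAO charges, at B3LYP-D3(BJ)/def2-SVP. The two bonds drawn as forming and breaking carry a bond order of 0.35 for C8-C4 at the transition state and a bond order of 0.58 for O2-C5. Around C9 the structure has a bond order of 1.28 for C9-O2 and a bond order of 1.42 for C8-C9. Around C1 it has a bond order of 1.24 for C5-C1 and a bond order of 1.49 for C1-C4. For the ring oxygen the path starts from O2 with a charge of -0.34 e at the reactant end of the path and reaches O2 with a charge of -0.41 e at the transition state. For the methylene end that receives the new bond, the path starts from C8 with a charge of -0.48 e at the reactant end of the path and reaches C8 with a charge of -0.38 e at the transition state.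

How far have the two bonds come? C8-C4 has made 35% of its change in bond order, and O2-C5 has made 39% of its change in bond order. At the transition state, O2-C5 and C8-C4 are about equally far along. The two forming and breaking bonds have made 37% of their change in bond order on average at the transition state. The blind forecast that the transition state would be central does not hold: this is an early transition state.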